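`CC(=O)[C:6]#[N+:4][O-:1].CCOC(=O)[C:9]#[CH:8]`

Take C6-C8 and O1-C9, the two bonds that have to be made, and C6-N4 and C8-C9, the two triple bonds that cannot stay triple, and find their atoms in `CC(=O)[C:6]#[N+:4][O-:1].CCOC(=O)[C:9]#[CH:8]>>CCOC(=O)[c:9]1[o:1][n:4][c:6](C(C)=O)[cH:8]1`. The step drawn here, read from left to right, is a 1,3-dipolar cycloaddition of a nitrile oxide to an alkyne.

What do you have on the left? One molecule, `CC(=O)[C:6]#[N+:4][O-:1]`, is acetyl nitrile oxide, built around the unit of C6, N4 and O1, with the triple bond C6-N4 and the single bond N4-O1. N4 carries the formal positive charge and O1 the formal negative charge. C6 bears the acetyl group, joined through its carbonyl carbon. The other molecule, `[CH:8]#[C:9]C(=O)OCC`, is ethyl propiolate, an alkyne with the triple bond C8-C9. Which atom bears what there? C8 is the terminal carbon and carries one hydrogen, and C9 carries the ethyl ester group, also through its carbonyl carbon.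

Which ends meet? As drawn, C6 meets C8 and O1 meets C9, so the carbon with the acetyl group joins the carbon with the hydrogen, and the oxygen joins the carbon with the ester group. At the saddle point the reacting atoms form a ring of five atoms.

Does any pair of joined atoms come apart? No: every atom joined to another in the reactants stays joined to it in the product.

What is new on the right, in `CCOC(=O)[c:9]1[cH:8][c:6](C(C)=O)[n:4][o:1]1`? A five-membered ring with O1 and N4 as neighbours, closed by the new bonds C6-C8 and O1-C9. Written with alternating bonds, it has C6-N4 and C8-C9 as its double bonds. C6 now bears the acetyl group, N4 and C8, and C9 bears the ester group, O1 and C8. The formal charges on N4 and O1 are gone.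

Gas phase, electronic energies, barriers from the separated molecules; the geometries come from B3LYP-D3(BJ)/def2-SVP. The barrier of this step: 10.8 kcal/mol at M06-2X/def2-TZVP; 9.0 kcal/mol at ωB97M-V/def2-TZVP; the move, -1.8 kcal/mol. Over 111 steps of the class, computed alike, that change has a median of -2.9 kcal/mol; its middle eight tenths run from -3.8 kcal/mol to -1.5 kcal/mol: this step lies inside that span. For a next step of this class computed alike: add the class's median to the barrier at M06-2X/def2-TZVP and allow for 1.4 kcal/mol: in eight of ten or more of these steps the sum lay that near the barrier at ωB97M-V/def2-TZVP. For this step too the sum came within the allowance: 7.9 kcal/mol, 1.1 kcal/mol from its barrier at ωB97M-V/def2-TZVP; with nothing added the two barriers lie 1.8 kcal/mol apart; this step is one of the 111 steps counted.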